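A: What the forecaster could see was the drawn reaction and the list of bonds that change. It could see no number from the calculation, neither an energy nor a length.

B: Then draw it for me as well.

A: The step is `C[C:9]1(C)[CH:1](O)[CH:7]1[C:4](=O)O>>C[C:9](C)([C:4](=O)O)/[CH:7]=[CH:1]\O`.

B: Read it off the structures. What sits where?

A: The reactant holds a three-membered carbon ring of C9, C1 and C7. C9 carries two methyl groups, C1 carries a hydroxyl group, and C7 carries the carboxyl group through its carbon C4. On the product side the ring is gone. C9 now carries the two methyl groups and the carboxyl group, and C7 and C1 are joined by a double bond, with the hydroxyl group on C1.

B: Which bonds change?

A: C9-C1 breaks and C7-C4 breaks. C9-C4 forms, and C1-C7 rises to a double bond. Two bonds are lost, one new bond appears, and the carboxyl carbon moves from C7 to the neighbouring C9.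

B: What did the forecaster make of the height of this climb?

A: The forecaster reasoned that a neutral uncatalysed shift of a carboxyl group across a carbon-carbon bond would cost more than a simple ring opening alone. It reasoned that no strongly ionizable group was there to make this a real cationic rearrangement.

B: And the geometry at the saddle point?

A: The forecaster pictured C4 bridging C7 and C9 almost symmetrically. On that picture C7-C4 should be stretched only moderately.

B: And the ring bond?

A: The forecaster expected C9-C1 to be much further toward rupture, since its cleavage should supply the electrons for the migration.

B: Which gives what kind of transition state?

A: The forecaster concluded that the transition state should be central, with one bond partly broken and the other bridging.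

B: Now the numbers. How high is the step?

A: The level is ωB97M-V/def2-TZVP//B3LYP-D3(BJ)/def2-SVP in the gas phase and the energies are given in electronic energy, unless something else is named; a barrier is counted from the minimum at the reactant end of the path. For the overall change the calculation gives a reaction energy of -6.1 kcal/mol in electronic energy between the minima at the two ends of the path at ωB97M-V/def2-TZVP//B3LYP-D3(BJ)/def2-SVP in the gas phase. Between those two ends the step passes over a barrier of 79.9 kcal/mol in electronic energy above the minimum at the reactant end of the path at ωB97M-V/def2-TZVP//B3LYP-D3(BJ)/def2-SVP in the gas phase. The blind forecast of 58.0 kcal/mol for the barrier in electronic energy above the minimum at the reactant end of the path at ωB97M-V/def2-TZVP//B3LYP-D3(BJ)/def2-SVP in the gas phase lies 21.9 kcal/mol under the calculated value.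

B: The ring bond?

A: The optimised structures have C9-C1 at 1.50 Å at the reactant end of the path and C9-C1 at 2.32 Å at the transition state. The forecast of 2.30 Å for C9-C1 is 0.02 Å shorter than the calculated value and counts as a hit.

B: And the bond that the carboxyl carbon leaves?

A: Along the path there stand C7-C4 at 1.49 Å at the reactant end of the path and C7-C4 at 1.54 Å at the transition state. The forecast of 2.05 Å for C7-C4 is 0.51 Å longer than the calculated value.

B: What does the new link look like?

A: The new link to C9 shows C9-C4 at 1.64 Å and C9-C4 at 1.53 Å at the product end of the path.

B: Now the bonds themselves at the saddle point.

A: By bond order is meant the Wiberg bond order in the IAO basis, by charge the IAO charge, at B3LYP-D3(BJ)/def2-SVP. The saddle point carries a C9-C4 bond order of 0.69 at the transition state, a C9-C1 bond order of 0.30 and a C7-C4 bond order of 0.82. The double bond in the making comes with a C1-C7 bond order of 1.30.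

B: And the carbons?

A: The carbon with the hydroxyl group appears as C1 with a charge of 0.09 e at the reactant end of the path and C1 with a charge of 0.17 e at the transition state. The carboxyl carbon appears as C4 with a charge of 0.52 e at the reactant end of the path and C4 with a charge of 0.47 e at the transition state.

B: Put the bonds on a common scale.

A: C9-C4 stands at 74% of its change in bond order, C9-C1 stands at 68% of its change in bond order, and C7-C4 stands at 18% of its change in bond order. On average the three forming and breaking bonds stand at 53% of their change in bond order.

B: And the place of the saddle point on the path?

A: The blind forecast that the transition state would be central holds: the saddle point is central.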